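In `Br[C:9]#[N+:8][O-:5].COc1ccc(C[C:3]#[CH:6])cc1>>COc1ccc(C[c:3]2[c:9](Br)[n:8][o:5][cH:6]2)cc1`, the bonds to be made are C9-C3 and O5-C6; the three further bonds in play are N8-O5, C9-N8 and C3-C6, and each of these stays in the product as a bond between the same two atoms. The step drawn here, read from left to right, is a 1,3-dipolar cycloaddition of a nitrile oxide to an alkyne. The nitrile oxide is `Br[C:9]#[N+:8][O-:5]`. Its chain of atoms runs from the bromine through C9 and N8 to O5. C9 carries the bromine and is drawn with a triple bond to N8, and it has no other substituent. N8 bears a formal positive charge, and O5, joined to N8 by a single bond, bears a formal negative charge. The alkyne is `COc1ccc(C[C:3]#[CH:6])cc1`, a terminal alkyne. C6 is its end carbon and carries one hydrogen. C3 is its inner carbon, drawn with a triple bond to C6, and it carries a methylene group. That methylene group links C3 to a benzene ring, and a methoxy group stands on the ring at the position para to the methylene group. The benzene ring and the methoxy group hold no reacting atom, and both stay as drawn in the product. The labels pair the ends of the two molecules: C9, the carbon with the bromine, is joined to C3, the carbon with the methylene group, and O5 is joined to C6, the carbon with the hydrogen. C9-N8 and C3-C6 are drawn as triple bonds in the reactants and as ring bonds in the product, `COc1ccc(C[c:3]2[cH:6][o:5][n:8][c:9]2Br)cc1`. This product is an isoxazole, with a new ring of five atoms, O5, N8, C9, C3 and C6, in which C9 bears the bromine, C3 the methylene group and C6 its hydrogen. The formal charges on N8 and O5 are absent from it. Counted from the separated molecules; in this class two molecules meet at the saddle point; all at B3LYP-D3(BJ)/def2-SVP in the gas phase, the geometries and harmonic frequencies too. Vibrations keep half a quantum each even at absolute zero: the zero-point energy; its change on the way to the saddle point goes into the barrier. A correction of +0.5 kcal/mol leads from 6.5 kcal/mol in electronic energy to 7.0 kcal/mol with zero-point energy. 118 reactions counted for the class: a median correction of +0.6 kcal/mol, four in five between +0.3 kcal/mol and +1.0 kcal/mol. What to try on a further reaction of the class: add 0.6 kcal/mol, allow a margin of 0.4 kcal/mol; at least four cases in five stayed inside that. Here: 6.5 kcal/mol plus 0.6 kcal/mol makes 7.1 kcal/mol, against 7.0 kcal/mol computed: 0.1 kcal/mol apart, inside the margin.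

How often such an estimate holds was counted on some computed cases of the class; for further cases it may hold less often.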